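In `COC(=O)[N:6]=[N+:1]=[N-:8].COC(=O)C[C:3](C)=[CH2:4]>>COC(=O)C[C@@:3]1(C)[N:8]=[N:1][N:6](C(=O)OC)[CH2:4]1`, the azide bears a methoxycarbonyl group on N6, the nitrogen bonded to carbon, while N1 in the middle of the chain carries the formal positive charge and the terminal N8 the formal negative charge. The alkene has two unlike ends: C3 bears a methyl group and a methylene link to a second methoxycarbonyl group, and C4 is a bare methylene end with two hydrogens. As drawn, from left to right, this step is a 1,3-dipolar cycloaddition of an azide to an alkene. Two bonds form. N6-C4 joins the nitrogen with the methoxycarbonyl group to the methylene end, and N8-C3 joins the terminal nitrogen to the carbon with the methyl group. The ring drawn in the product has five atoms: C3, N8, N1, N6 and C4. The azide gives this ring three nitrogens and the alkene two carbons. In that ring, N6-N1 drops to a single bond and C4-C3 drops to a single bond, while a double bond stands between N8 and N1. N6 keeps its methoxycarbonyl group, and C3 holds four different neighbours: the methyl group, the side chain with the ester group, N8 and C4. The bonds to follow along the path are N6-C4 and N8-C3. Unless something else is named, an energy here is an electronic energy at B3LYP-D3(BJ)/def2-SVP in the gas phase and a barrier is counted from the complex of the two partners. The bond orders are of Wiberg's kind, in the IAO basis. On the climb, the atoms to look at are N6 and C4 on one side and N8 and C3 on the other. In the calculation, 25% into the stretch of the path in which the bonds change, the electronic energy at B3LYP-D3(BJ)/def2-SVP in the gas phase stands at 18.7 kcal/mol above the complex of the two partners; N6-C4 is 2.33 Å long (bond order 0.15), N8-C3 is 2.39 Å long (0.15). Where does the transition state lie? The transition state comes at 43% of the stretch of the path in which the bonds change. How high does the transition state stand? The calculation gives a barrier of 20.8 kcal/mol in electronic energy above the complex of the two partners at B3LYP-D3(BJ)/def2-SVP in the gas phase. Beside it stands a barrier of 26.7 kcal/mol in electronic energy above the complex of the two partners at ωB97M-V/def2-TZVP//B3LYP-D3(BJ)/def2-SVP in the gas phase. Is this transition state early or late? Early or late is judged here by the bond orders: on average the two forming bonds have come 33% of their way at the transition state (early under 40%, late over 60%), which makes it early; the place on the way, in per cent of the stretch, is a second measure. The path has a single stage. Then N6-C4 and N8-C3 are the bonds to read once more. On the computed path, 74% into the stretch of the path in which the bonds change, the electronic energy at B3LYP-D3(BJ)/def2-SVP in the gas phase stands at 10.7 kcal/mol above the complex of the two partners; N6-C4 is 1.87 Å long (bond order 0.68), N8-C3 is 1.81 Å long (0.71). The path goes on beyond the point at 74% of that stretch: the energy there is still 33.7 kcal/mol above the minimum at the product end of the path. The step comes with a -23.0 kcal/mol reaction energy in electronic energy between the minima at the two ends of the path at B3LYP-D3(BJ)/def2-SVP in the gas phase.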